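`C/[N:4]=[CH:2]/[O:8][c:6]1ccc(OC(F)(F)F)cn1`

As drawn, the pyridine carbon C6 is bonded to the ring nitrogen and to the oxygen O8. O8 in turn sits on C2, a CH carbon double-bonded to N4, and N4 carries a methyl group. The trifluoromethoxy member reacts as `C/[N:4]=[CH:2]/[O:8][c:6]1ccc(OC(F)(F)F)cn1>>C[N:4]([CH:2]=[O:8])[c:6]1ccc(OC(F)(F)F)cn1`. C6-N4 forms and C6-O8 breaks, so the pyridine ring moves from oxygen to nitrogen. O8-C2 rises to a double bond and C2-N4 drops to a single bond.

The hydrogen member, `C/[N:4]=[CH:2]/[O:8][c:6]1ccccn1`, differs in one place. The trifluoromethoxy group sits on the ring carbon across from C6, and the hydrogen member has a hydrogen there. That carbon gains and loses no bond, and it stands next to no atom that does.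

The forecaster pictured the attack of N4 on C6 as a substitution on the ring, with negative charge pushed into it. The forecaster reasoned that anything making the ring a better electron acceptor should lower the barrier. The forecaster argued that the trifluoromethoxy group would pull electrons out of the ring through its oxygen and fluorines. The forecaster reasoned that the ring nitrogen would already take up charge, so the extra help should stay limited. The forecaster expected the trifluoromethoxy member to have the lower barrier, and it guessed a figure for the gap.

Here the level is ωB97M-V/def2-TZVP//B3LYP-D3(BJ)/def2-SVP in the gas phase, energies are told in electronic energy and a barrier is measured from the reactant at its lowest located minimum, save where something else is named. Take the two barriers. The blind forecast that the trifluoromethoxy member would have the lower barrier holds: the barrier in electronic energy above the reactant at its lowest located minimum at ωB97M-V/def2-TZVP//B3LYP-D3(BJ)/def2-SVP in the gas phase for the hydrogen member, 39.7 kcal/mol, is higher than that for the trifluoromethoxy member, 37.7 kcal/mol. With the group in place, the barrier in electronic energy above the reactant at its lowest located minimum at ωB97M-V/def2-TZVP//B3LYP-D3(BJ)/def2-SVP in the gas phase of the trifluoromethoxy member lies 2.0 kcal/mol below that of the hydrogen member. As for the size of that gap, the blind forecast of 1.5 kcal/mol for the gap by which the trifluoromethoxy member would lie below the other, both barriers taken in electronic energy above the reactant at its lowest located minimum at ωB97M-V/def2-TZVP//B3LYP-D3(BJ)/def2-SVP in the gas phase, came out 0.5 kcal/mol too small, which counts as a hit.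

Now the transition states. C6 is the ring atom where both drawn bonds change, and the breaking bond C6-O8 is the one to look at next. The calculation places a C6-O8 distance of 1.70 Å at the transition state of the trifluoromethoxy member beside a C6-O8 distance of 1.73 Å at the transition state of the hydrogen member.

On how far each bond has come, note that by bond order is meant the Wiberg bond order in the IAO basis, at B3LYP-D3(BJ)/def2-SVP. The two members are about the same in the C6-N4 distance, the mean share of their change in bond order that the two forming and breaking bonds have made and the synchronicity, all at the transition state. C6-O8 and C6-N4 are about equally far along at the transition state of the hydrogen member. Along the path as a whole, the transition state is central in both members.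

Where the step ends, the reaction energy in electronic energy between the reactant and the product, each at its lowest located minimum at ωB97M-V/def2-TZVP//B3LYP-D3(BJ)/def2-SVP in the gas phase for the hydrogen member, -22.1 kcal/mol, and that for the trifluoromethoxy member, -22.8 kcal/mol, are about the same. For a second reading of the barriers, the barrier in electronic energy above the reactant at its lowest located minimum at B3LYP-D3(BJ)/def2-SVP in the gas phase for the trifluoromethoxy member, 38.7 kcal/mol, is lower than that for the hydrogen member, 40.0 kcal/mol.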